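Notes to self, starting from the drawing: `C[N:2]1[C:8](=[O:5])[C:9](=O)[C:6](Cl)=[C:1]1c1cccc(Cl)c1>>C/[N:2]=[C:1](\c1cccc(Cl)c1)[C:6](Cl)=[C:9]=O.[C-:8]#[O+:5]`.

Groups at the reacting atoms, as drawn. N2 carries a methyl group and sits between C8 and C1. C8 is a carbonyl carbon, double-bonded to O5, with N2 on one side and C9 on the other. C9 is a second carbonyl carbon, so the two carbonyl groups stand side by side in the ring, joined by C8-C9. Next to C9 comes C6, which carries a chlorine atom. C6 is double-bonded to C1. C1 carries the aryl group, a phenyl ring with a chlorine atom at a meta position, and C1 is also bonded to N2. The reactant's ring has five atoms: one nitrogen and four carbons.

As drawn, from left to right, this step is a loss of carbon monoxide from a pyrrole-2,3-dione to an imidoylketene.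

Now the bonds, atom by atom. Two bonds break, N2-C8 and C8-C9. Those are the two links that tie C8 to the ring, so C8 leaves with O5 as the second product, carbon monoxide. C8-O5 is drawn double in the reactant and triple in the carbon monoxide. Neighbour count for C8: three in the reactant, one in the product. N2 has three neighbours in the reactant and two in the product, and C9 goes the same way, three and then two.

With C8 gone the ring is open, and what remains is a chain running N2, C1, C6, C9. N2-C1 rises to a double bond. N2 keeps its methyl group and C1 keeps the aryl group. C6-C1 drops to a single bond. C9-C6 rises to a double bond, and C9 keeps its oxygen, so the chain ends in the ketene unit made of C6, C9 and that oxygen. The chlorine on C6 stays on C6, and the chlorine on the aryl ring stays where it is. Every pair of atoms bonded in the two products is already bonded in the reactant.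

Counted from the minimum at the reactant end of the path, the energies are electronic, at B3LYP-D3(BJ)/def2-SVP in the gas phase; how far a bond has come is measured by the share made of its change in Wiberg bond order from end to end of the path. The barrier comes to 50.3 kcal/mol, the reaction energy to +42.5 kcal/mol. The saddle point has N2-C8 at 2.16 Å (bond order 0.27) and C8-C9 at 2.31 Å (bond order 0.21). 77%: so far, on the mean, the two breaking bonds have come at the saddle point; over 227 steps of the class, computed alike, the median is 74%, and the middle eight tenths run from 71% to 77%: this step lies at the upper edge of that span, within a point of its end. Cut in two at their median reaction energy, +38.0 kcal/mol, these steps part so: the less uphill half has its saddle points at a median of 73%, the other half at 76%: in this class the bonds have come less far at the saddle points of the less uphill steps; this step is of the more uphill half. Beside two other classes computed alike, from the most downhill on, each with its median reaction energy and the median of how far the bonds have come at its saddle points: 88 steps of the kind an allylboration of an aldehyde: -35.9 kcal/mol, 38%; 37 steps of the kind a [2+2] cycloaddition of two ketenes to a cyclobutane-1,3-dione: -27.5 kcal/mol, 39%; this step's own class, 227 steps: +38.0 kcal/mol, 74%. Within 3 points of the median of this step's class: there lie eight of ten or more of its steps, and so much a next step of the class has to allow for; less far the less uphill that next step is. With the geometries unchanged, a better level, ωB97M-V/def2-TZVP, gives this step a reaction energy of +33.7 kcal/mol. At ωB97M-V/def2-TZVP the median reaction energy for this step's class would be about +29 kcal/mol in place of +38.0 kcal/mol.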